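The ring of reacting atoms at the saddle point of `CC/[CH:5]=[N+:2](/C)[O-:3].COC[CH:9]=[CH2:8]>>CC[C@H:5]1[N:2](C)[O:3][CH2:8][C@H:9]1COC` has five atoms: C5, N2, O3, C8 and C9. The step drawn here, read from left to right, is a 1,3-dipolar cycloaddition of a nitrone to an alkene. In the nitrone `CC/[CH:5]=[N+:2](/C)[O-:3]`, C5 carries the ethyl group and one hydrogen and is double-bonded to N2; N2 carries a methyl group and a formal positive charge, and O3, bonded to N2, carries a formal negative charge. In the alkene `COC[CH:9]=[CH2:8]`, C9 carries the methoxymethyl group and C8 is the methylene end. Two bonds form: C5-C9 joins the carbon of the nitrone to the substituted alkene carbon, and O3-C8 joins the oxygen to the methylene end. C5-N2 drops to a single bond, and C9-C8 drops to a single bond. Both formal charges are gone in the product `CC[C@@H]1[C@H](COC)CON1C`. The saddle point is exo, with the methoxymethyl group as the reference group.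

The saddle point and the minima on both sides were optimised at B3LYP-D3(BJ)/def2-SVP, and every other level below is a single point on those geometries. Two questions stand open: how high is the barrier at each level, and how far does its value lie from that of the geometry's own level? The setting, unless another is named: electronic energy, B3LYP-D3(BJ)/def2-SVP, the gas phase, with a barrier measured from the separated molecules. In the calculation, the climb comes out as a barrier of 10.6 kcal/mol at B3LYP-D3(BJ)/def2-SVP in the gas phase, in electronic energy, above the separated molecules. The step as a whole comes to a reaction energy of -29.0 kcal/mol at B3LYP-D3(BJ)/def2-SVP in the gas phase, in electronic energy, between the separate, relaxed molecules of the two sides.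

What barrier does PBE0-D3(BJ)/def2-SVP give as a single point? This calculation yields a barrier of 9.7 kcal/mol at PBE0-D3(BJ)/def2-SVP//B3LYP-D3(BJ)/def2-SVP in the gas phase, in electronic energy, above the separated molecules. For the step as a whole, it yields a reaction energy of -36.0 kcal/mol at PBE0-D3(BJ)/def2-SVP//B3LYP-D3(BJ)/def2-SVP in the gas phase, in electronic energy, between the separate, relaxed molecules of the two sides. In electronic energy in the gas phase, the change from B3LYP-D3(BJ)/def2-SVP to PBE0-D3(BJ)/def2-SVP//B3LYP-D3(BJ)/def2-SVP moves the barrier, counted from the separated molecules, by 0.9 kcal/mol: the two values count as about the same.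

Now a different basis set: what does B3LYP/6-31G(d) give? Here the single points yield a barrier of 18.6 kcal/mol at B3LYP/6-31G(d)//B3LYP-D3(BJ)/def2-SVP in the gas phase, in electronic energy, above the separated molecules. The step as a whole stands at a reaction energy of -23.1 kcal/mol at B3LYP/6-31G(d)//B3LYP-D3(BJ)/def2-SVP in the gas phase, in electronic energy, between the separate, relaxed molecules of the two sides. In electronic energy in the gas phase, the change from B3LYP-D3(BJ)/def2-SVP to B3LYP/6-31G(d)//B3LYP-D3(BJ)/def2-SVP raises the barrier, counted from the separated molecules, by 8.0 kcal/mol.

The remaining level, M06-2X/6-31G(d), shares that basis set. Its single points yield a barrier of 11.1 kcal/mol at M06-2X/6-31G(d)//B3LYP-D3(BJ)/def2-SVP in the gas phase, in electronic energy, above the separated molecules. The step as a whole stands at a reaction energy of -39.2 kcal/mol at M06-2X/6-31G(d)//B3LYP-D3(BJ)/def2-SVP in the gas phase, in electronic energy, between the separate, relaxed molecules of the two sides. In electronic energy in the gas phase, the change from B3LYP-D3(BJ)/def2-SVP to M06-2X/6-31G(d)//B3LYP-D3(BJ)/def2-SVP moves the barrier, counted from the separated molecules, by 0.5 kcal/mol: the two values count as about the same. Outside that comparison, ωB97M-V/def2-TZVP, which benchmarks usually find more accurate, gives this step a barrier of 15.9 kcal/mol and a reaction energy of -32.1 kcal/mol on the same geometries.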